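I start with the drawing: `Br[C:2]([CH:1]=[CH2:5])=[CH2:6].C/[N:9]=[CH:7]/C1CC1>>C[N:9]1[CH2:6][C:2](Br)=[CH:1][CH2:5][C@H:7]1C1CC1`. C2 carries the bromine and is bonded to C1 and C6. C1 and C5 share a double bond, and so do C2 and C6. That makes C6, C2, C1 and C5 the four carbons of the diene, with C5 and C6 as its methylene ends. The bromine therefore sits right next to C6. In the other partner, C7 and N9 share a double bond, C7 carries the cyclopropyl group and N9 carries the methyl group. Both groups sit directly on reacting atoms.

C5-C7 and C6-N9 are the two new bonds. The new ring has six atoms: N9, C6, C2, C1, C5 and C7. C7-N9 drops to a single bond. C5-C1 drops to a single bond, and C2-C6 does too. C1-C2 rises to a double bond.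

The step drawn here, read from left to right, is a hetero-Diels-Alder reaction of a diene with a heterodienophile.

The transition state in the calculation is endo, and its reacting atoms form a ring of six.

Now I have one saddle point and several open questions. How high is it? In which kind of energy do I state that height? From which zero do I count it?

I fix the convention now. Here the level is ωB97M-V/def2-TZVP//B3LYP-D3(BJ)/def2-SVP in the gas phase, energies are told in electronic energy and a barrier is measured from the separated molecules, save where something else is named.

I begin with the bare electronic energy. The saddle point carries a barrier that comes to 26.7 kcal/mol in electronic energy above the separated molecules at ωB97M-V/def2-TZVP//B3LYP-D3(BJ)/def2-SVP in the gas phase.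

I move on to zero-point energy. Here I get a barrier that comes to 28.5 kcal/mol in electronic energy with zero-point energy above the separated molecules at ωB97M-V/def2-TZVP//B3LYP-D3(BJ)/def2-SVP in the gas phase.

Enthalpy is my next stop. The calculation places the saddle point at a barrier that comes to 27.9 kcal/mol in enthalpy above the separated molecules at ωB97M-V/def2-TZVP//B3LYP-D3(BJ)/def2-SVP in the gas phase.

Then comes free energy. With harmonic vibrations I write down a barrier that comes to 41.7 kcal/mol in free energy (harmonic, 1 atm) above the separated molecules at ωB97M-V/def2-TZVP//B3LYP-D3(BJ)/def2-SVP in the gas phase.

I switch the standard state and note a barrier that comes to 39.8 kcal/mol in free energy (harmonic, 1 M) above the separated molecules at ωB97M-V/def2-TZVP//B3LYP-D3(BJ)/def2-SVP in the gas phase.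

The low modes are the next thing to settle. Grimme's treatment gives each vibration an entropy between that of a harmonic oscillator and that of a free rotor, the softer the vibration the closer to the rotor, while zero-point energy and enthalpy stay harmonic.

With this treatment I have a barrier that comes to 42.3 kcal/mol in free energy (low modes after Grimme, 1 atm) above the separated molecules at ωB97M-V/def2-TZVP//B3LYP-D3(BJ)/def2-SVP in the gas phase.

At the other standard state I note a barrier that comes to 40.4 kcal/mol in free energy (low modes after Grimme, 1 M) above the separated molecules at ωB97M-V/def2-TZVP//B3LYP-D3(BJ)/def2-SVP in the gas phase.

Now I move the zero. The two partners also form a complex, and that minimum is a starting point of its own. In electronic energy, the saddle point now carries a barrier that comes to 29.5 kcal/mol in electronic energy above the complex of the two partners at ωB97M-V/def2-TZVP//B3LYP-D3(BJ)/def2-SVP in the gas phase.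

In free energy I write down a barrier that comes to 34.0 kcal/mol in free energy (harmonic, 1 atm) above the complex of the two partners at ωB97M-V/def2-TZVP//B3LYP-D3(BJ)/def2-SVP in the gas phase.

How far apart do the two zeros lie?

Counted from the complex of the two partners the barrier in electronic energy at B3LYP-D3(BJ)/def2-SVP in the gas phase is 4.1 kcal/mol higher than counted from the separated molecules. The depth of the complex is no sharp number here: in a double-zeta basis close partners borrow each other's basis functions, and that lowers both the complex and the transition state by a few kcal/mol against the separated molecules.

Where does the step lead?

The step has a reaction energy of -30.3 kcal/mol in electronic energy between the minima at the two ends of the path at ωB97M-V/def2-TZVP//B3LYP-D3(BJ)/def2-SVP in the gas phase.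

The path shows a reaction energy of -28.9 kcal/mol in electronic energy between the minima at the two ends of the path at B3LYP-D3(BJ)/def2-SVP in the gas phase.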